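I start with what the forecaster could see. It had the structures, the bonds that change, the level, the medium and the question. It had no number from the calculation. I put myself in the same place and read the drawing.

The reaction as drawn is `[CH:4]#[N+:1][NH-:5].O=C(C(F)(F)F)[C:3]1=[CH:6]CCC1>>O=C(C(F)(F)F)[C@@:3]12CCC[C@@H:6]1[NH:5][N:1]=[CH:4]2`.

As drawn, from left to right, this step is a 1,3-dipolar cycloaddition of a nitrile imine to an alkene.

Partner A is `[CH:4]#[N+:1][NH-:5]`, which bears N1, C4 and N5, and partner B is `O=C([C:3]1=[CH:6]CCC1)C(F)(F)F`, which bears C3 and C6.

Partner A is a chain of three heavy atoms, with C4 at one end, N1 in the middle and N5 at the other end. Partner B is a five-membered ring of carbons with one double bond, C3-C6. C3 carries the trifluoroacetyl group. C6 carries a hydrogen. Two bonds form, C4-C3 and N5-C6. The product has a new five-membered ring holding C3, C4, N1, N5 and C6. C3-C6 drops to a single bond. C4-N1 is drawn double in the product.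

Now I follow the forecaster. The forecaster reasoned that the trifluoroacetyl group is a strong acceptor conjugated with the alkene. It thought this pairing with the dipole should give a lower barrier than a plain ring alkene would. It argued that the fully substituted C3 should add some cost. It expected some conjugation to be lost as C3 pyramidalizes. The forecaster judged the two pulls together and named one figure for the barrier above the complex.

The forecaster expected the two new bonds to be unequal at the transition state. It reasoned that C6, the carbon remote from the carbonyl, should carry the largest unoccupied-orbital amplitude. It thought N5-C6 should be more advanced because C6 is the less hindered carbon. It expected N5-C6 to be the shorter contact and C4-C3 noticeably longer. The forecaster expected the exothermic ring closure to put the transition state on the early side of the path.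

Now the calculation. I fix the convention for energies. Energies are given in electronic energy at ωB97M-V/def2-TZVP//B3LYP-D3(BJ)/def2-SVP in the gas phase and a barrier is counted from the complex of the two partners, unless something else is named.

How high is the climb? Level after level on the same structures (the saddle point and the minima on both sides, from B3LYP-D3(BJ)/def2-SVP), the barrier in electronic energy above the complex of the two partners in the gas phase reads 7.0 kcal/mol at B3LYP-D3(BJ)/def2-SVP, 6.4 kcal/mol at B3LYP-D3(BJ)/6-31G(d), 8.9 kcal/mol at ωB97X-D/6-311+G(d,p), 10.2 kcal/mol at ωB97X-D/def2-TZVP and 8.3 kcal/mol at ωB97M-V/def2-TZVP. The blind forecast of 12.0 kcal/mol for the barrier in electronic energy above the complex of the two partners at ωB97M-V/def2-TZVP//B3LYP-D3(BJ)/def2-SVP in the gas phase came out 3.7 kcal/mol too high.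

Where does the path end? For the full step I get a -57.8 kcal/mol reaction energy between the minima at the two ends of the path, in electronic energy at ωB97M-V/def2-TZVP//B3LYP-D3(BJ)/def2-SVP in the gas phase. Does anything sit between the two ends? Along the path the bonds change in one stage.

What does each partner pay to reach the saddle geometry? The electronic distortion energy of partner A at B3LYP-D3(BJ)/def2-SVP in the gas phase, 11.6 kcal/mol, is larger than that of partner B, 4.6 kcal/mol. Between the two partners the calculation finds an electronic interaction energy of -17.5 kcal/mol between the two distorted partners at the transition state at B3LYP-D3(BJ)/def2-SVP in the gas phase.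

Now the orbitals. Partner A offers the HOMO of partner A at -6.5 eV at B3LYP-D3(BJ)/def2-SVP, and partner B offers the LUMO of partner B at -2.3 eV at B3LYP-D3(BJ)/def2-SVP. I check both pairings. The gap from the HOMO of partner B to the LUMO of partner A at B3LYP-D3(BJ)/def2-SVP, 6.8 eV, is larger than the gap from the HOMO of partner A to the LUMO of partner B at B3LYP-D3(BJ)/def2-SVP, 4.2 eV.

Charge is next, so I fix the scheme. Charges are IAO charges and bond orders are Wiberg bond orders in the IAO basis, at B3LYP-D3(BJ)/def2-SVP. Partner A has given up 0.11 e of charge at the transition state, and partner B has taken up 0.11 e of charge at the transition state.

Now the two forming bonds, one at a time. I begin with the carbon-carbon contact. The optimised structure has C4-C3 measuring 2.42 Å at the transition state. The forecast of 2.45 Å for C4-C3 came out 0.03 Å too long, which counts as a hit.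

Next comes the contact from nitrogen to carbon. Here the geometry shows N5-C6 measuring 2.23 Å. The forecast of 2.15 Å for N5-C6 came out 0.08 Å too short, which counts as a hit.

For scale I look at the finished ring, with C4-C3 measuring 1.53 Å at the product end of the path and N5-C6 measuring 1.48 Å.

How far has each bond come? The bond order of N5-C6 at the transition state, 0.29, is larger than that of C4-C3, 0.19. Around them I find C4-N1 with a bond order of 2.18 at the transition state, C3-C6 with a bond order of 1.50 and N1-N5 with a bond order of 1.45.

I turn the forming bonds into progress. C4-C3 has covered 19% of the way to its product bond order. N5-C6 has covered 29% of the way to its product bond order. One figure for the whole step remains. On average the two forming bonds stand at 24% of their change in bond order.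

Where on the path does that put the saddle point? The blind forecast that the transition state would be early holds: this is an early transition state.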